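`C[C:7](=O)[N:1](C)/[CH:5]=[N:2]/c1ccoc1`

Which bond has to be made and which has to be broken, C7-N2 or C7-N1, in `C[C:7](=O)[N:1](C)/[CH:5]=[N:2]/c1ccoc1>>C[C:7](=O)[N:2](c1ccoc1)/[CH:5]=[N:1]/C`? As drawn, from left to right, this step is a 1,3-shift of an acyl group between the two nitrogens of an amidine. C7-N2 is the bond to make, and C7-N1 is the bond to break. What do you see at the reacting atoms of the reactant? C7 is the carbonyl carbon of an acetyl group: it bears a methyl group and a doubly bonded oxygen, and its third bond runs to N1. N1 also bears a methyl group and C5. C5 bears one hydrogen and is bonded to both nitrogens, by a single bond to N1 and a double bond to N2. And N2? Its other partner is a furan ring, bound through a ring carbon that has no bond to the ring oxygen. Where does the acetyl group end up? On N2, which now bears it along with the furan ring and C5. N1-C5 rises to a double bond, C5-N2 drops to a single bond, and N1 now bears the methyl group and C5 alone. Geometries from B3LYP-D3(BJ)/def2-SVP; on them electronic energies in the gas phase, barriers from the reactant at its lowest located minimum. 43.7 kcal/mol at M06-2X/def2-TZVP, 41.5 kcal/mol at ωB97M-V/def2-TZVP: this step's barrier moves by -2.2 kcal/mol between the two. That move has a median of -1.8 kcal/mol in its class (76 steps computed alike) and runs from -2.2 kcal/mol to -1.3 kcal/mol in eight of ten: this step lies at the lower edge of that span. For a next step computed alike expect the barrier at ωB97M-V/def2-TZVP within 0.5 kcal/mol of its barrier at M06-2X/def2-TZVP plus the class's median: it held in eight of ten or more of these steps. With nothing added this step's barriers at M06-2X/def2-TZVP and at ωB97M-V/def2-TZVP lie 2.2 kcal/mol apart; once the median is added the distance is 0.4 kcal/mol (the sum: 41.9 kcal/mol): within the allowance. This step is one of the 76 steps counted.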